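`COC(=O)[C:5]#[N+:8][N-:9]C.N#C[C:1](C#N)=[CH2:2]`

A methyl ester group sits on C5 and a methyl group sits on N9, and these two atoms are the ends of a chain of three atoms with N8 in the middle. On the other partner two cyano groups sit on C1, and its other alkene carbon, C2, is a methylene end with two hydrogens and no further group. The reaction as drawn is `COC(=O)[C:5]#[N+:8][N-:9]C.N#C[C:1](C#N)=[CH2:2]>>COC(=O)[C:5]1=[N:8][N:9](C)[CH2:2][C:1]1(C#N)C#N`. In `COC(=O)[C:5]#[N+:8][N-:9]C` a triple bond joins C5 to N8, N8 carries a formal positive charge and N9 a formal negative charge. In `N#C[C:1](C#N)=[CH2:2]` a double bond joins C1 to C2. Each end of the chain meets one alkene carbon in the product `COC(=O)[C:5]1=[N:8][N:9](C)[CH2:2][C:1]1(C#N)C#N`: C5 is bonded to C1, and N9 is bonded to C2. Two bonds form in this step, C5-C1 and N9-C2. C1-C2 drops to a single bond, and C5-N8, triple as drawn in the reactant, is a double bond in the product. The drawing of the product carries no formal charges. Read around the product, the atoms run C5, N8, N9, C2, C1 and back to C5, a ring of five atoms. C1 now has four carbon neighbours: C5, C2 and the two cyano carbons. C2 stands between C1 and N9. The ester group stays on C5, outside the ring, and the methyl group stays on N9. At the transition state the reacting atoms C5, N8, N9, C2 and C1 form a ring of five atoms.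

Energies are electronic, at B3LYP-D3(BJ)/def2-SVP; the barrier is counted from the complex of the two partners; each number in a solvent rests on single points at the gas-phase geometries and is set against the gas phase; 0.5 kcal/mol or less counts as about the same. For this step the calculation finds a barrier of 6.3 kcal/mol in the gas phase. Acetonitrile lowers the barrier by 2.4 kcal/mol in the conductor-like model and lowers it by 1.9 kcal/mol in SMD. Toluene lowers the barrier by 1.3 kcal/mol in the conductor-like model and lowers it by 0.7 kcal/mol in SMD. Of the two solvents in the conductor-like model, acetonitrile gives the lower barrier, by 1.1 kcal/mol. Charges are IAO charges. The labelled atoms are C5, N8 and N9 of the chain and C1 and C2 of the alkene, and at them C5-C1 and N9-C2 form, C1-C2 drops to a single bond and C5-N8 goes from triple to double as drawn. The labelled atoms bear about as much charge, whatever its sign, at the transition state as at the reactant end of the path. Of every 100 steps computed alike whose labelled atoms bear about as much charge, signs aside, at the transition state, acetonitrile in the conductor-like model lowers the barrier in 48, leaves it about the same in 35 and raises it in 17: this step is one of the 48 with the lower barrier; in SMD acetonitrile lowers this step's barrier.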